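Two bonds have to be made, and no bond has to break outright, when the nitrone `C/[N+:6]([O-:5])=[CH:1]/c1ccc(F)cc1` meets the alkyne `C[C:4]#[C:9]CC#N`: C1 has to bond to one alkyne carbon and O5 to the other. Look at what each atom carries. C1 holds one hydrogen and the fluorophenyl ring, N6 holds a methyl group and the formal plus charge, and O5 holds the formal minus charge. The alkyne is lopsided: C4 carries a methyl group, while C9 carries a methylene group with the cyano group at its end. That gives two ways to join the two molecules, and a chemist planning this cycloaddition has to keep both on the page.

On path 1, drawn as `C/[N+:6]([O-:5])=[CH:1]/c1ccc(F)cc1.C[C:4]#[C:9]CC#N>>C[N:6]1[O:5][C:9](CC#N)=[C:4](C)[C@@H:1]1c1ccc(F)cc1`, C1-C4 forms and O5-C9 forms, and the product is `CC1=C(CC#N)ON(C)[C@H]1c1ccc(F)cc1`. On path 2, drawn as `C/[N+:6]([O-:5])=[CH:1]/c1ccc(F)cc1.C[C:4]#[C:9]CC#N>>C[N:6]1[O:5][C:4](C)=[C:9](CC#N)[C@H:1]1c1ccc(F)cc1`, C1-C9 forms and O5-C4 forms, and the product is `C[C:4]1=[C:9](CC#N)[C@@H:1](c2ccc(F)cc2)[N:6](C)[O:5]1`. The same atoms take part on both paths, and only the pairing differs. In either product C1-N6 drops to a single bond and the old triple bond between C4 and C9 drops to a double bond. Both products hold a five-membered ring made of N6, O5, C1 and the two old alkyne carbons. In the product of path 1 the methyl group stands on the ring carbon bonded to C1 and the cyanomethyl arm on the ring carbon bonded to O5. In the product of path 2 the two groups have changed places. Those are two different regioisomers.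

Four things are open. How far have the new bonds come at each transition state? How high is the barrier on each path? Which path does the calculation put in front, and by how much? And how do the two transition states differ on the atoms themselves?

The bonds come up for a look now, and a word on terms belongs here: by bond order is meant the Wiberg bond order in the IAO basis, by charge the IAO charge, at B3LYP-D3(BJ)/def2-SVP. At the transition state of path 1 the reacting atoms form a ring of five atoms. How far has each new bond got there? C1-C4 has covered 34% of the way to its product bond order at the transition state of path 1, and O5-C9 has covered 34% of the way to its product bond order. Path 2 also has a ring of five reacting atoms at its transition state. On that path, C1-C9 has covered 34% of the way to its product bond order at the transition state of path 2, and O5-C4 has covered 32% of the way to its product bond order.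

The energies come next. The level is ωB97M-V/def2-TZVP//B3LYP-D3(BJ)/def2-SVP in the gas phase, the energies are given in electronic energy and a barrier is counted from the separated molecules, unless something else is named. Side by side, from path 1 to path 2 the barrier in electronic energy above the separated molecules at ωB97M-V/def2-TZVP//B3LYP-D3(BJ)/def2-SVP in the gas phase goes down by 1.9 kcal/mol, from 14.6 kcal/mol to 12.7 kcal/mol. Path 2 is favoured over path 1, of the paths computed.

Now the product end. The reaction energy in electronic energy between the separate, relaxed molecules of the two sides at ωB97M-V/def2-TZVP//B3LYP-D3(BJ)/def2-SVP in the gas phase on path 1, -47.0 kcal/mol, is higher than that on path 2, -50.6 kcal/mol. And where on the path do the two transition states stand? The transition state is early in both paths.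

Now the atoms. The two paths are about the same in the charge on C1 and the charge on O5, all at the transition state. The atoms left to look at are the two alkyne carbons, which swap partners from one path to the other. On path 1, with C4 bonding to C1 and C9 bonding to O5, the alkyne carbons carry -0.08 e on C4 at the transition state of path 1 and 0.00 e on C9. On path 2, with C9 bonding to C1 and C4 bonding to O5, they carry -0.13 e on C9 at the transition state of path 2 and 0.04 e on C4.

The calculation behind the geometries has its own pair of barriers: the barrier in electronic energy above the separated molecules at B3LYP-D3(BJ)/def2-SVP in the gas phase on path 2, 8.4 kcal/mol, is lower than that on path 1, 10.2 kcal/mol.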